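Student: How does this sulfur-bearing aldehyde come apart, and where along the way does the top of the climb lie?

Tutor: Let us begin with the reactant as drawn, `CO[CH2:4][C@H:6](C=O)[O:3][C:8](SC)=[S:7]`. C4 carries a methoxy group and the hydrogen H4, and C4 is bonded to C6. C6 carries an aldehyde group and the oxygen O3. O3 is bonded to C8, and C8 holds a methylthio group and a double bond to the sulfur S7.

The whole step is this: `CO[CH2:4][C@H:6](C=O)[O:3][C:8](SC)=[S:7]>>CO/[CH:4]=[CH:6]/C=O.CS[C:8](=[O:3])[SH:7]`. The step drawn here, read from left to right, is a Chugaev elimination.

Now compare the two sides atom by atom. On the right, the former H4 sits on S7, so H4-S7 forms and H4-C4 breaks. O3 has parted from C6, so C6-O3 breaks. C4-C6 rises to a double bond in `CO/[CH:4]=[CH:6]/C=O`, which keeps the methoxy group on C4 and the aldehyde group on C6. O3-C8 rises to a double bond and C8-S7 drops to a single bond in `CS[C:8](=[O:3])[SH:7]`, which keeps the methylthio group on C8.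

Now for the path itself. What follows is electronic energy at B3LYP-D3(BJ)/def2-SVP in the gas phase, with each barrier counted from the minimum at the reactant end of the path, wherever nothing else is named. The bond orders are of Wiberg's kind, in the IAO basis.

The atoms to watch are H4, C4, S7, C6 and O3. At 3% of the stretch of the path in which the bonds change, the electronic energy at B3LYP-D3(BJ)/def2-SVP in the gas phase is 24.2 kcal/mol above the minimum at the reactant end of the path, with H4-S7 at 2.25 Å (bond order 0.04), H4-C4 at 1.10 Å (0.88), C6-O3 at 1.58 Å (0.80).

Where does the transition state lie on this stretch? The transition state is reached at 49% of the stretch of the path in which the bonds change. The calculation puts the climb to it at a 37.6 kcal/mol barrier at B3LYP-D3(BJ)/def2-SVP in the gas phase, in electronic energy, above the minimum at the reactant end of the path. Beside that stands a 45.2 kcal/mol barrier at ωB97M-V/def2-TZVP//B3LYP-D3(BJ)/def2-SVP in the gas phase, in electronic energy, above the minimum at the reactant end of the path. In this structure the reacting atoms H4, C4, C6, O3, C8 and S7 form a ring of six atoms. It is s-cis: the non-reacting carbonyl group on C6 has its oxygen on the same side of its bond to C6 as the forming double bond C4-C6.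

How far have the three forming and breaking bonds come there? At the transition state the three forming and breaking bonds stand, on average, at 37% of their change in bond order; under 40% counts as early and over 60% as late, so it is early; the per cent of the stretch measures something else, the place on the way. Which stands further along at the transition state, C6-O3 or H4-S7? At the transition state, C6-O3 is further along than H4-S7. And C6-O3 against H4-C4? C6-O3 is further along than H4-C4 at the transition state.

Do the bonds change together or one after the other? Along the path C6-O3 changes before H4-S7, and along the path C6-O3 changes before H4-C4. Along the path the bonds change in one stage.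

Now turn to H4-S7, H4-C4 and C6-O3 once more. At 76% of the stretch of the path in which the bonds change, the electronic energy at B3LYP-D3(BJ)/def2-SVP in the gas phase is 23.6 kcal/mol above the minimum at the reactant end of the path, with H4-S7 at 1.42 Å (bond order 0.80), H4-C4 at 1.70 Å (0.14), C6-O3 at 2.16 Å (0.08). From the point at 76% of that stretch the energy has 33.5 kcal/mol yet to fall to the minimum at the product end of the path. The step as a whole has a reaction energy of -9.9 kcal/mol at B3LYP-D3(BJ)/def2-SVP in the gas phase, in electronic energy, between the minima at the two ends of the path.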